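`C1CC1[NH2+:5][BH3-:9].CC[C:4](C(F)F)=[O:6]`

Two bonds have to be made in this step, H5-O6 and H9-C4, and two have to be broken, H5-N5 and B9-H9, in the reaction `C1CC1[NH2+:5][BH3-:9].CC[C:4](C(F)F)=[O:6]>>C1CC1[NH:5][BH2:9].CC[C@@H:4](C(F)F)[OH:6]`. The amine borane `C1CC1[NH2+:5][BH3-:9]` holds H9 on boron, at B9, and H5 on nitrogen, at N5; as drawn, N5 carries a positive formal charge and B9 a negative one, and the two atoms are joined directly. The carbonyl compound `CC[C:4](C(F)F)=[O:6]` has C4 double-bonded to O6, with an ethyl group and a difluoromethyl group as the two other substituents on C4. As drawn, from left to right, this step is a transfer of two hydrogens from an amine borane to a carbonyl group. The drawn products are `C1CC1[NH:5][BH2:9]` and `CC[C@@H:4](C(F)F)[OH:6]`. H9 has to reach C4, H5 has to reach O6, and C4-O6 drops to a single bond. In `CC[C@H:4]([OH:6])C(F)F`, C4 carries the former H9, O6, the ethyl group and the difluoromethyl group. The three-membered carbon ring of the amine borane appears unchanged in `BNC1CC1`.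

Here the level is B3LYP-D3(BJ)/def2-SVP in the gas phase, energies are told in electronic energy and a barrier is measured from the complex of the two partners, save where something else is named. Bond orders are Wiberg bond orders in the IAO basis and charges are IAO charges. The two hydrogens to follow from the reactant end are H5, with its distances to O6 and N5, and H9, with its distances to C4 and B9. The calculation finds that at 1% of the stretch of the path in which the bonds change, the electronic energy at B3LYP-D3(BJ)/def2-SVP in the gas phase is 2.7 kcal/mol above the complex of the two partners, with H5-O6 at 1.78 Å (bond order 0.08), H9-C4 at 2.10 Å (0.05), H5-N5 at 1.03 Å (0.82), B9-H9 at 1.23 Å (0.90).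

Where on the way does the transition state lie? 43% of the stretch of the path in which the bonds change lies before the transition state. The climb to it comes out as a 6.5 kcal/mol barrier above the complex of the two partners, in electronic energy at B3LYP-D3(BJ)/def2-SVP in the gas phase. Beside this stands a 10.5 kcal/mol barrier above the complex of the two partners, in electronic energy at ωB97M-V/def2-TZVP//B3LYP-D3(BJ)/def2-SVP in the gas phase. How far have the bond changes come there? Judged by how far the bond changes have come at the transition state, 36% on average (under 40% early, over 60% late), the transition state is early; the per cent of the stretch says where it lies on the way, which is another measure. How does B9-H9 compare with H5-O6 at the transition state? At the transition state, B9-H9 is further along than H5-O6. And H9-C4 with H5-N5? H9-C4 is further along than H5-N5 at the transition state.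

Do the two bonds at H5, H5-O6 and H5-N5, change together or one after the other? Along the path H5-O6 and H5-N5 change together. Placed on the stretch, H5-O6 reaches half of its change at 51% of the stretch of the path in which the bonds change, and H5-N5 reaches half of its change at 51% of that stretch. Along the path the bonds change in one stage.

Attention then returns to O6 and C4, the atoms that receive H5 and H9. In the calculation, at 96% of the stretch of the path in which the bonds change, the electronic energy at B3LYP-D3(BJ)/def2-SVP in the gas phase is 12.7 kcal/mol below the complex of the two partners, with H5-O6 at 0.98 Å (bond order 0.79), H9-C4 at 1.11 Å (0.84), H5-N5 at 1.92 Å (0.08), B9-H9 at 1.83 Å (0.08). The path goes on beyond the point at 96% of that stretch: the energy there is still 8.6 kcal/mol above the minimum at the product end of the path. The step shows a reaction energy that comes to -21.3 kcal/mol between the minima at the two ends of the path, in electronic energy at B3LYP-D3(BJ)/def2-SVP in the gas phase.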